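`CN(C)C(=O)[CH2:8][CH2:2][S@@:3](C)=[O:4]`

What does it take to make H8-O4 and to break C8-H8 and C2-S3 in `CN(C)C(=O)[CH2:8][CH2:2][S@@:3](C)=[O:4]>>CN(C)C(=O)[CH:8]=[CH2:2].C[S:3][OH:4]`, and how high is the barrier?

The step drawn here, read from left to right, is a sulfoxide syn elimination.

Start with the reactant, `CN(C)C(=O)[CH2:8][CH2:2][S@@:3](C)=[O:4]`, and read along its chain. A dimethylamide group has its carbonyl carbon joined to C8. C8 is a methylene carbon, and H8 is one of its two hydrogens. C8 is joined to C2, a second methylene carbon, and C2 is joined to S3. S3 is the sulfoxide sulfur: it bears a methyl group and O4, and it is drawn as a stereocentre. The sulfur and its oxygen therefore stand at one end of a two-carbon link, and the hydrogen that has to travel sits on the carbon next to the carbonyl group.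

Now the changes. One bond forms and two break. H8 leaves C8 and goes to O4: the C8-H8 bond breaks and the H8-O4 bond forms. The C2-S3 bond breaks too, and this takes the sulfur off the carbon chain. C8-C2 rises to a double bond, and S3-O4 drops to a single bond. The dimethylamide group and the methyl group on S3 stay as drawn, with none of their bonds among those that change.

Two molecules come out. In `[CH2:2]=[CH:8]C(=O)N(C)C` the new double bond joins C8 and C2, with C2 now a terminal methylene carbon and C8 bearing one hydrogen beside the carbonyl group. In `C[S:3][OH:4]` S3 bears the methyl group and O4, and O4 now bears the former H8.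

On geometries from B3LYP-D3(BJ)/def2-SVP throughout: electronic energies in the gas phase, with barriers from the reactant at its lowest located minimum.

The barrier of this step: 19.0 kcal/mol at B3LYP-D3(BJ)/def2-SVP; 24.8 kcal/mol at B3LYP-D3(BJ)/def2-TZVP; the move, +5.8 kcal/mol.

Of its class 62 steps are computed alike: for them that move has a median of +6.5 kcal/mol, and eight of ten lie between +5.8 kcal/mol and +7.3 kcal/mol: this step lies at the lower edge of that span.

In eight of ten or more of these steps the class's median, added to the barrier at B3LYP-D3(BJ)/def2-SVP, gave the barrier at B3LYP-D3(BJ)/def2-TZVP to within 0.8 kcal/mol: on a next step of the class computed alike allow for that much.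

This step's own sum, 25.5 kcal/mol, misses its barrier at B3LYP-D3(BJ)/def2-TZVP by 0.7 kcal/mol: within the allowance; with nothing added the two barriers lie 5.8 kcal/mol apart; this step is one of the 62 steps counted.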